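Which molecule gives electrons when a nitrile sulfide meets an imine, and how high is the barrier?

Let us begin with the frontier orbitals of the two molecules, and with their names: partner A is `C[C:1]#[N+:8][S-:4]`, which bears C1, S4 and N8, and partner B is `C/[CH:9]=[N:3]/C`, which bears N3 and C9. Partner A has the HOMO of partner A at -5.7 eV at B3LYP-D3(BJ)/def2-SVP and the LUMO of partner A at -0.2 eV at B3LYP-D3(BJ)/def2-SVP. Partner B has the HOMO of partner B at -6.7 eV at B3LYP-D3(BJ)/def2-SVP and the LUMO of partner B at 0.1 eV at B3LYP-D3(BJ)/def2-SVP. Two pairings of filled with empty orbital are open across the molecules, so which pair lies closer? Here, the gap from the HOMO of partner B to the LUMO of partner A at B3LYP-D3(BJ)/def2-SVP, 6.5 eV, is larger than the gap from the HOMO of partner A to the LUMO of partner B at B3LYP-D3(BJ)/def2-SVP, 5.8 eV.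

Now write out the step itself: `C[C:1]#[N+:8][S-:4].C/[CH:9]=[N:3]/C>>C[C:1]1=[N:8][S:4][N:3](C)[C@H:9]1C`. The step drawn here, read from left to right, is a 1,3-dipolar cycloaddition of a nitrile sulfide to an imine. This way round is computed here as a rival to the other one; whether partners of these two kinds take it in an experiment is not said here.

Read the drawing slowly. The product holds a five-membered ring. Two bonds form, C1-C9 and S4-N3. C9-N3 drops to a single bond, and C1-N8 is drawn triple on the left and double on the right. A methyl group sits on each of C1, C9 and N3, while S4 carries no group. That leaves some open questions. How far apart are the joining atoms at the saddle point? How far has each new bond come? Does the path pass through an intermediate?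

One definition comes first: by bond order is meant the Wiberg bond order in the IAO basis, by charge the IAO charge, at B3LYP-D3(BJ)/def2-SVP. The optimised saddle point has C1-C9 at 2.10 Å and S4-N3 at 2.57 Å at the transition state. For comparison, the finished ring has C1-C9 measuring 1.54 Å at the product end of the path and S4-N3 measuring 1.76 Å. The same structure carries a bond order of 0.37 for C1-C9 at the transition state and a bond order of 0.29 for S4-N3. In the calculation, the two forming bonds have made 35% of their change in bond order on average, and the saddle point is early. As for intermediates, the path runs in one stage.

Back to your first question: where do the electrons go? Partner A has given up 0.07 e of charge at the transition state, and partner B has taken up 0.07 e of charge at the transition state. S4 carries a charge of -0.15 e on S4 at the reactant end of the path and then a charge of 0.11 e on S4 at the transition state.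

Now your second question, the height of the barrier. For all energies from here on, the level is ωB97M-V/def2-TZVP//B3LYP-D3(BJ)/def2-SVP in the gas phase and the energies are given in electronic energy, unless something else is named; a barrier is counted from the separated molecules. The calculation arrives at a barrier of 18.9 kcal/mol in electronic energy above the separated molecules at ωB97M-V/def2-TZVP//B3LYP-D3(BJ)/def2-SVP in the gas phase. What does it cost to bend each partner into shape, and what comes back once they interact? The 21.2 kcal/mol of electronic energy to distort partner A, the 9.6 kcal/mol of electronic energy to distort partner B and the electronic interaction energy of -17.5 kcal/mol between them add up to the barrier of 13.3 kcal/mol in electronic energy above the separated molecules at B3LYP-D3(BJ)/def2-SVP in the gas phase. Where does the step end? The finished ring lies at a reaction energy of -35.1 kcal/mol in electronic energy between the separate, relaxed molecules of the two sides at ωB97M-V/def2-TZVP//B3LYP-D3(BJ)/def2-SVP in the gas phase.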